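Which groups sit on the reacting atoms of `C[C@@H:4]1[CH:5]=[C:2](c2cccc([N+](=O)[O-])c2)[CH2:7][N:9]=[N:1]1>>C/[CH:4]=[CH:5]/[C:2](c1cccc([N+](=O)[O-])c1)=[CH2:7].[N:9]#[N:1]`?

As drawn, from left to right, this step is a retro-Diels-Alder loss of dinitrogen from a 3,6-dihydropyridazine to a diene.

C4 carries a methyl group and one hydrogen, and it is a stereocentre as drawn. C7 is a methylene carbon with two hydrogens. N1 and N9 carry no substituent: each is bonded to its ring carbon and to the other nitrogen, and N9-N1 is drawn as a double bond.

What stands between those two carbons on the other side of the ring? C5 carries one hydrogen. C2 carries a phenyl ring with a nitro group meta to the point of attachment. C5 and C2 are joined by a double bond.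

How large is the ring as drawn? It has six members: four carbons and two adjacent nitrogens.

What stands on the product side? There are two molecules, the open-chain diene `[CH2:7]=[C:2](/[CH:5]=[CH:4]/C)c1cccc([N+](=O)[O-])c1` and dinitrogen, `N#N`. The diene's chain runs from C4 through C5 and C2 to C7, with the methyl group on C4. In the diene, C4 is no stereocentre, and the methyl group and C2 stand trans across C4-C5.

Which bonds are gone? C4-N1 breaks and C7-N9 breaks.

Which bonds are new? No pair of atoms bonded on the product side is unbonded in the reactant. The difference lies in the order of bonds already present. C4-C5 rises to a double bond, C2-C7 rises to a double bond, and C5-C2 drops to a single bond. N9-N1 is a triple bond in dinitrogen.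

The energies are electronic, in the gas phase; both levels are run on one set of geometries, from B3LYP-D3(BJ)/def2-SVP; reaction energies are differences between the separate, relaxed molecules of the two sides.

This step's reaction energy is -36.8 kcal/mol at M06-2X/def2-TZVP and -35.8 kcal/mol at ωB97M-V/def2-TZVP; that is a shift of +1.0 kcal/mol.

Over 345 counted steps of this class, the median shift is +1.1 kcal/mol, with eight of ten between +0.6 kcal/mol and +1.8 kcal/mol; this step, one of those counted, lies inside that span.

With a further step of this class in hand, the class's rule gives that step's reaction energy at ωB97M-V/def2-TZVP as the one at M06-2X/def2-TZVP plus 1.1 kcal/mol, give or take 0.7 kcal/mol, that span's farthest reach from its median; such a margin covers the move from one level to the other and says nothing of the error left at the second.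

On this step: -36.8 kcal/mol plus 1.1 kcal/mol gives -35.7 kcal/mol, against -35.8 kcal/mol at ωB97M-V/def2-TZVP; the difference, 0.1 kcal/mol, is inside the margin.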